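`C[S:5]Cc1ccc(F)cc1.COC(=O)[CH2:7][Br:8]`

S5 bears two carbon groups, a methyl group and a benzyl group with a fluorine at the para position of its ring. C7 is a methylene carbon that stands between the ester group and Br8. Written out, the step is `C[S:5]Cc1ccc(F)cc1.COC(=O)[CH2:7][Br:8]>>COC(=O)[CH2:7][S@@+:5](C)Cc1ccc(F)cc1.[Br-:8]`. The step drawn here, read from left to right, is a bimolecular alkylation of a sulfide by an alkyl halide to a sulfonium salt. Two bonds change in it: S5-C7 forms and C7-Br8 breaks. Both partners on the left are neutral. On the right, S5 holds three carbon groups and a formal positive charge, and Br8 stands alone as a bromide anion.

What should happen? From these structures one would expect the sulfur lone pair to attack C7 and drive bromide out, with C7 inverting. The forecaster reasoned that charge would be created along the path, and it expected the polar medium to stabilise the emerging sulfonium and bromide. That should keep the climb from becoming prohibitive. The forecaster reasoned that the ester group would make C7 a good partner for this displacement. The forecaster judged the sulfide an ordinary nucleophile, with the para fluorine too remote to matter much. The forecaster expected charge separation to carry C7-Br8 further along than S5-C7. The forecaster pictured a central transition state. The whole path should run through one saddle in a single stage, with no intermediate before the product complex.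

To follow the path, note that what follows is electronic energy at B3LYP-D3(BJ)/ma-def2-SVP (with p functions on hydrogen) in a conductor-like polarizable continuum model of acetonitrile wherever nothing else is named, with each barrier counted from the complex of the two partners; the geometries were optimised in that medium too. Likewise, bond orders are Wiberg bond orders in the IAO basis and charges are IAO charges.

The atoms to follow are S5, C7 and Br8. For S5-C7 and C7-Br8, at 2% of the stretch of the path in which the bonds change the electronic energy at B3LYP-D3(BJ)/ma-def2-SVP (with p functions on hydrogen) in a conductor-like polarizable continuum model of acetonitrile is 3.4 kcal/mol above the complex of the two partners, with S5-C7 at 2.91 Å (bond order 0.05), C7-Br8 at 2.04 Å (0.89).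

How many stages does the path pass through? The blind forecast that the path would run in one stage holds: the path has a single stage.

Where on the path does the transition state lie? The transition state comes at 48% of the stretch of the path in which the bonds change. The blind forecast that the transition state would be central holds: judged by how far the bond changes have come at the transition state, 48% on average (under 40% early, over 60% late), the transition state is central; the per cent of the stretch says where it lies on the way, which is another measure.

How high is the climb to that saddle? The calculation gives a barrier in electronic energy above the complex of the two partners at ωB97M-V/def2-TZVP//B3LYP-D3(BJ)/ma-def2-SVP (with p functions on hydrogen) in a conductor-like polarizable continuum model of acetonitrile that comes to 19.5 kcal/mol. Beside that stands a barrier in electronic energy above the complex of the two partners at B3LYP-D3(BJ)/ma-def2-SVP (with p functions on hydrogen) in a conductor-like polarizable continuum model of acetonitrile that comes to 12.5 kcal/mol. The blind forecast of 18.0 kcal/mol for the barrier in electronic energy above the complex of the two partners at B3LYP-D3(BJ)/ma-def2-SVP (with p functions on hydrogen) in a conductor-like polarizable continuum model of acetonitrile lies 5.5 kcal/mol over the calculated value.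

Do S5-C7 and C7-Br8 change together or one after the other? C7-Br8 is half changed at 45% of the stretch of the path in which the bonds change, and S5-C7 is half changed at 56% of that stretch. The blind forecast that C7-Br8 would change before S5-C7 along the path has the numbers leaning in its favour: they put C7-Br8 ahead, though not by enough on every measure for a firm call.

Turning back to C7 and its two neighbours S5 and Br8, at 96% of the stretch of the path in which the bonds change the electronic energy at B3LYP-D3(BJ)/ma-def2-SVP (with p functions on hydrogen) in a conductor-like polarizable continuum model of acetonitrile is 0.0 kcal/mol above the complex of the two partners, with S5-C7 at 1.95 Å (bond order 0.87), C7-Br8 at 2.95 Å (0.06). The point at 96% of that stretch is not the path's end: its energy stands 5.8 kcal/mol above the minimum at the product end of the path. The step has a reaction energy of -5.8 kcal/mol in electronic energy between the minima at the two ends of the path at B3LYP-D3(BJ)/ma-def2-SVP (with p functions on hydrogen) in a conductor-like polarizable continuum model of acetonitrile.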